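On seeing `CC(=O)[C:9]#[N+:4][N-:5]C.c1ccc([C:1]#[CH:8])nc1>>CC(=O)[c:9]1[n:4][n:5](C)[cH:8][c:1]1-c1ccccn1`, the forecaster reasoned that everything would turn on how the two new bonds shared the work of closing the ring. The step drawn here, read from left to right, is a 1,3-dipolar cycloaddition of a nitrile imine to an alkyne. Partner A is `C[N-:5][N+:4]#[C:9]C(C)=O`, which bears N4, N5 and C9, and partner B is `[CH:8]#[C:1]c1ccccn1`, which bears C1 and C8.

What can be read off the drawing before anything is computed? C9 carries the acetyl group, N5 carries the methyl group and N4 stands between them. On the other side, C1 carries the pyridine ring and C8 carries the terminal hydrogen. The drawn product joins C9 to C1 and N5 to C8, so two bonds form and a five-membered ring closes from C9, N4, N5, C8 and C1. The drawing gives no length for those bonds at the saddle point, no height for the saddle point and no look of the transition state, and these are the things that have to be asked for.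

What would somebody holding only these structures say? The forecaster reasoned that the carbon end of the dipole would be the softer end and the one that should lead. It thought the acetyl group on C9 would leave that preference in place. It argued that the pyridine ring should polarise the triple bond and make C8 the richer site, which would normally pair with the dipole carbon, but it was probably mistaken about that polarity, as the ring withdraws electrons and should make C8 the electrophilic end. From its own premise, the forecaster concluded that joining C9 to C1 would be an imperfect electronic match. Even so, C9-C1 was expected to be the shorter of the two forming bonds at the transition state, with N5-C8 expected to trail it. And the climb? The forecaster judged that the mismatch should put the barrier above that of a well-matched pair, and it reasoned that activated partners and a strongly exothermic closure should keep the barrier in check. The forecaster pictured an early transition state because it expected a strongly downhill ring closure.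

How many stages does the path have? The path has a single stage. How long is the bond at C9 in the optimised saddle point? The structure has a C9-C1 distance of 2.31 Å at the transition state, and the forecast of 2.25 Å for C9-C1 was 0.06 Å too short, which counts as a hit. And at the other end of the dipole? The same structure has an N5-C8 distance of 2.41 Å. The forecast of 2.40 Å for N5-C8 was 0.01 Å too short, which counts as a hit. Where do these two bonds finish? The calculation ends them with a C9-C1 distance of 1.43 Å at the product end of the path and an N5-C8 distance of 1.36 Å.

What has to be fixed before charge and bond order can be quoted is their meaning: bond orders are Wiberg bond orders in the IAO basis and charges are IAO charges, at B3LYP-D3(BJ)/def2-SVP. Which frontier orbitals are there to work with? Partner A has the HOMO of partner A at -6.5 eV at B3LYP-D3(BJ)/def2-SVP and the LUMO of partner A at -1.6 eV at B3LYP-D3(BJ)/def2-SVP. Partner B has the HOMO of partner B at -6.9 eV at B3LYP-D3(BJ)/def2-SVP and the LUMO of partner B at -1.4 eV at B3LYP-D3(BJ)/def2-SVP. Across the two partners, the gap from the HOMO of partner B to the LUMO of partner A at B3LYP-D3(BJ)/def2-SVP, 5.3 eV, is larger than the gap from the HOMO of partner A to the LUMO of partner B at B3LYP-D3(BJ)/def2-SVP, 5.0 eV. Does charge move at the saddle point? Partner A has given up 0.05 e of charge at the transition state, and partner B has taken up 0.05 e of charge at the transition state.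

How far has each bond travelled by then? The forming bonds show a C9-C1 bond order of 0.21 at the transition state and an N5-C8 bond order of 0.20. Inside the partners, the same structure has an N4-N5 bond order of 1.47, a C9-N4 bond order of 2.07 and a C1-C8 bond order of 2.58. Measured against the whole path, C9-C1 has made 17% of its change in bond order, and N5-C8 has made 16% of its change in bond order. C9-C1 and N5-C8 are about equally far along at the transition state. On average the two forming bonds stand at 16% of their change in bond order at the transition state. The blind forecast that the transition state would be early holds: this is an early transition state.

That leaves the energies, and they need a convention: energies are given in electronic energy with zero-point energy at ωB97M-V/def2-TZVP//B3LYP-D3(BJ)/def2-SVP in the gas phase and a barrier is counted from the complex of the two partners, unless something else is named. What separates the two ends of the path? The ring closure comes with a reaction energy that comes to -101.9 kcal/mol between the minima at the two ends of the path, in electronic energy with zero-point energy at ωB97M-V/def2-TZVP//B3LYP-D3(BJ)/def2-SVP in the gas phase. How high is the pass on the way there? In the calculation, one set of structures, the saddle point and the minima on both sides as optimised at B3LYP-D3(BJ)/def2-SVP, gives a barrier in electronic energy with zero-point energy above the complex of the two partners in the gas phase of 11.7 kcal/mol at B3LYP-D3(BJ)/def2-SVP, 11.2 kcal/mol at B3LYP-D3(BJ)/6-31G(d), 13.0 kcal/mol at B3LYP-D3(BJ)/def2-TZVP, 15.6 kcal/mol at ωB97X-D/def2-TZVP and 13.1 kcal/mol at ωB97M-V/def2-TZVP. The blind forecast of 14.0 kcal/mol for the barrier in electronic energy with zero-point energy above the complex of the two partners at ωB97M-V/def2-TZVP//B3LYP-D3(BJ)/def2-SVP in the gas phase was 0.9 kcal/mol too high, which counts as a hit.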